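`Fc1cc(F)cc([C:9]#[C:8][CH2:6][S:7][CH:5]=[CH2:2])c1`

Here are the bonds we have to make and break, C2-C9 and S7-C6, in the reaction as drawn: `Fc1cc(F)cc([C:9]#[C:8][CH2:6][S:7][CH:5]=[CH2:2])c1>>Fc1cc(F)cc([C:9]([CH2:2][CH:5]=[S:7])=[C:8]=[CH2:6])c1`. C2-C9 forms, and S7-C6 breaks. Let us walk round the atoms on the board. C2 is the open end of the vinyl group on S7. C8 and C9 are the two alkyne carbons, with C8 bonded to C6 and C9 carrying the 3,5-difluorophenyl group. Along the way C5-S7 rises to a double bond, C2-C5 drops to a single bond, C8-C9 drops from a triple to a double bond, and C6-C8 rises to a double bond. At the transition state the reacting atoms form a ring of six atoms.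

Now the one change we make. We take the 3,5-difluorophenyl group off C9 and put a benzyl group there, which gives `c1ccc(C[C:9]#[C:8][CH2:6][S:7][CH:5]=[CH2:2])cc1>>c1ccc(C[C:9]([CH2:2][CH:5]=[S:7])=[C:8]=[CH2:6])cc1`. Nothing else in the drawing differs. The varied group sits directly on C9, an atom that gains a bond in this step. What does the swap do to the barrier? Does C2-C9, the new bond at the group's own carbon, stand at a different point in the transition state? What about S7-C6, whose carbon C6 is two bonds away from C9? And the charges on the reacting atoms?

We agree on our convention for energies: energies are given in electronic energy at ωB97M-V/def2-TZVP//B3LYP-D3(BJ)/def2-SVP in the gas phase and a barrier is counted from the reactant at its lowest located minimum, unless something else is named. Taking the swap from the benzyl side, going from the benzyl member to the 3,5-difluorophenyl member raises the barrier in electronic energy above the reactant at its lowest located minimum at ωB97M-V/def2-TZVP//B3LYP-D3(BJ)/def2-SVP in the gas phase by 2.0 kcal/mol, from 27.2 kcal/mol to 29.2 kcal/mol.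

Now to the two transition states. We start at C2-C9, then look at S7-C6, then at the charges. For these, charges are IAO charges and bond orders are Wiberg bond orders in the IAO basis, at B3LYP-D3(BJ)/def2-SVP. Setting the members side by side, the two members are about the same in the share of its change in bond order that C2-C9 has made, the share of its change in bond order that S7-C6 has made, the charge on C2, the charge on S7, the charge on C6 and the charge on C9, all at the transition state. As for the place of the saddle point on the path, the transition state is central in both members. At the end of the step, the reaction energy in electronic energy between the reactant and the product, each at its lowest located minimum at ωB97M-V/def2-TZVP//B3LYP-D3(BJ)/def2-SVP in the gas phase for the benzyl member, -5.2 kcal/mol, and that for the 3,5-difluorophenyl member, -4.7 kcal/mol, are about the same. Back to the barrier once more, the barrier in electronic energy above the reactant at its lowest located minimum at B3LYP-D3(BJ)/def2-SVP in the gas phase for the benzyl member, 21.1 kcal/mol, is lower than that for the 3,5-difluorophenyl member, 23.0 kcal/mol.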